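A: The forecaster had the drawn structures, the list of bonds that change, the level and the medium, and it had no number from the calculation. What it looked at was `F[C:7]1=[CH:4][CH2:1]C[CH2:3]1>>F[C:7]1=[CH:3]C[CH:1]=[CH:4]1.[H][H]`.

B: What can be read off that drawing?

A: As drawn, from left to right, this step is a loss of dihydrogen from a five-membered ring (a 1,4-elimination across the ring).

B: Which atoms do the work?

A: The reactant is a five-membered ring. Fluorine stands on C7, and C7 is double-bonded to C4. C1 sits next to C4 and bears H1. C3 sits next to C7 and bears H3. One methylene links C1 and C3.

B: And what has to change?

A: H1-C1 and C3-H3 break, and H1-H3 forms. C1-C4 rises to a double bond, C7-C3 rises to a double bond, and C4-C7 drops to a single bond.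

B: What did the forecaster make of that, seeing only this much?

A: The forecaster reasoned that the loss of dihydrogen would be uphill because two strong carbon-hydrogen bonds would be traded for one hydrogen-hydrogen bond, one new pi bond and conjugation.

B: And the transition state?

A: An uphill step of this type should have a transition state resembling the product. The forecaster expected both carbon-hydrogen bonds to be stretched. It expected the hydrogen-hydrogen distance to be close to a full bond. It concluded that the transition state would be late.

B: Did it commit to figures?

A: It guessed a value for the barrier, and it guessed a length for H1-H3 and another for H1-C1.

B: Then to the calculation. What energies are we talking about?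

A: Unless something else is named, an energy here is an electronic energy with zero-point energy at ωB97M-V/def2-TZVP on geometries from B3LYP-D3(BJ)/def2-SVP in the gas phase, and a barrier is counted from the reactant at its lowest located minimum.

B: How does the whole step come out?

A: The step carries a 24.5 kcal/mol reaction energy in electronic energy with zero-point energy between the separate, relaxed molecules of the two sides at ωB97M-V/def2-TZVP//B3LYP-D3(BJ)/def2-SVP in the gas phase.

B: And the climb to the transition state?

A: The calculation finds a barrier in electronic energy with zero-point energy above the reactant at its lowest located minimum at ωB97M-V/def2-TZVP//B3LYP-D3(BJ)/def2-SVP in the gas phase that comes to 60.9 kcal/mol. The blind forecast of 62.0 kcal/mol for the barrier in electronic energy with zero-point energy above the reactant at its lowest located minimum at ωB97M-V/def2-TZVP//B3LYP-D3(BJ)/def2-SVP in the gas phase came out 1.1 kcal/mol too high, which counts as a hit.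

B: What does the structure at the top look like? Start with the bond being made.

A: The optimised structure has a single imaginary frequency of 1384i cm-1. The new bond finishes the path with an H1-H3 distance of 0.76 Å at the product end of the path, and the structure at the top has an H1-H3 distance of 0.99 Å at the transition state. The forecast of 1.02 Å for H1-H3 came out 0.03 Å too long, which counts as a hit.

B: The bond to H1?

A: The path opens with an H1-C1 distance of 1.11 Å at the reactant end of the path and arrives at an H1-C1 distance of 1.58 Å at the transition state. The forecast of 1.48 Å for H1-C1 came out 0.10 Å too short, which counts as a hit.

B: And on the other side of the ring?

A: That side shows a C3-H3 distance of 1.11 Å at the reactant end of the path and then a C3-H3 distance of 1.57 Å at the transition state. H1-C1 at the transition state, 1.58 Å, and C3-H3, 1.57 Å, are about the same.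

B: Lengths alone leave the electrons out. What do bond orders and charges add?

A: By bond order is meant the Wiberg bond order in the IAO basis, by charge the IAO charge, at B3LYP-D3(BJ)/def2-SVP. The structure at the top has H1-H3 with a bond order of 0.49 at the transition state. The bond order of H1-C1 at the transition state, 0.40, and that of C3-H3, 0.39, are about the same. Around the ring stand C1-C4 with a bond order of 1.39 at the transition state, C7-C3 with a bond order of 1.35 and C4-C7 with a bond order of 1.44.

B: And the charges on the atoms involved?

A: One departing hydrogen carries 0.12 e on H1 at the reactant end of the path and then 0.00 e on H1 at the transition state. The other carries 0.13 e on H3 at the reactant end of the path and then 0.02 e on H3 at the transition state. One ring carbon shows -0.23 e on C1 at the reactant end of the path and then -0.14 e on C1 at the transition state. Its partner shows -0.26 e on C3 at the reactant end of the path and then -0.21 e on C3 at the transition state.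

B: How do the two carbon-hydrogen bonds behave along the way?

A: Along the path C3-H3 and H1-C1 change together, and the path runs in one stage. C3-H3 and H1-C1 are about equally far along at the transition state.

B: Where does that place the transition state?

A: H1-H3 has made 49% of its change in bond order at the transition state, H1-C1 has made 58% of its change in bond order, and C3-H3 has made 58% of its change in bond order. The three forming and breaking bonds have made 55% of their change in bond order on average. The blind forecast that the transition state would be late does not hold: this is a central transition state.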